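Two bonds have to be made in `c1ccc([N-:2][N+:1]#[CH:9])cc1.COC(=O)OC[C:8]#[CH:6]>>COC(=O)OC[c:8]1[n:2](-c2ccccc2)[n:1][cH:9][cH:6]1`: C9-C6 forms and N2-C8 forms. As drawn, from left to right, this step is a 1,3-dipolar cycloaddition of a nitrile imine to an alkyne. N2 carries the phenyl ring, C8 carries the methylene group with the methyl carbonate on it, and C6 and C9 each carry a hydrogen. C9-N1 and C6-C8 are drawn triple in the reactants and stand inside a ring of five atoms in the product, with N1-N2 in that ring too.

How high is the barrier on the structures as they were found? The saddle point and the minima on both sides were optimised at B3LYP-D3(BJ)/def2-SVP. At the saddle point the reacting atoms form a ring of five atoms. The level is B3LYP-D3(BJ)/def2-SVP in the gas phase, the energies are given in electronic energy and a barrier is counted from the separated molecules, unless something else is named. The step faces a 2.1 kcal/mol barrier above the separated molecules, in electronic energy at B3LYP-D3(BJ)/def2-SVP in the gas phase. Over the step as a whole, the calculation finds a -112.0 kcal/mol reaction energy between the separate, relaxed molecules of the two sides, in electronic energy at B3LYP-D3(BJ)/def2-SVP in the gas phase.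

What do other levels make of these structures? Each one is a single point on those geometries. What barrier belongs to B3LYP-D3(BJ)/def2-TZVP, whose name differs from the geometry's own in the basis set alone? This single point yields a 4.2 kcal/mol barrier above the separated molecules, in electronic energy at B3LYP-D3(BJ)/def2-TZVP//B3LYP-D3(BJ)/def2-SVP in the gas phase. For the reaction it has a -103.3 kcal/mol reaction energy between the separate, relaxed molecules of the two sides, in electronic energy at B3LYP-D3(BJ)/def2-TZVP//B3LYP-D3(BJ)/def2-SVP in the gas phase. Going from B3LYP-D3(BJ)/def2-SVP to B3LYP-D3(BJ)/def2-TZVP//B3LYP-D3(BJ)/def2-SVP, in electronic energy in the gas phase, raises the barrier, counted from the separated molecules, by 2.1 kcal/mol.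

Now another functional name and another basis set: what does M06-2X/6-31G(d) give? The saddle point stands at a 4.0 kcal/mol barrier above the separated molecules, in electronic energy at M06-2X/6-31G(d)//B3LYP-D3(BJ)/def2-SVP in the gas phase. The two sides are separated by a -118.1 kcal/mol reaction energy between the separate, relaxed molecules of the two sides, in electronic energy at M06-2X/6-31G(d)//B3LYP-D3(BJ)/def2-SVP in the gas phase. Going from B3LYP-D3(BJ)/def2-SVP to M06-2X/6-31G(d)//B3LYP-D3(BJ)/def2-SVP, in electronic energy in the gas phase, raises the barrier, counted from the separated molecules, by 1.9 kcal/mol.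

And with the basis set already met, how high is the barrier at M06-2X/def2-TZVP? Here the step faces a 7.4 kcal/mol barrier above the separated molecules, in electronic energy at M06-2X/def2-TZVP//B3LYP-D3(BJ)/def2-SVP in the gas phase. The reaction comes out with a -109.0 kcal/mol reaction energy between the separate, relaxed molecules of the two sides, in electronic energy at M06-2X/def2-TZVP//B3LYP-D3(BJ)/def2-SVP in the gas phase. Going from B3LYP-D3(BJ)/def2-SVP to M06-2X/def2-TZVP//B3LYP-D3(BJ)/def2-SVP, in electronic energy in the gas phase, raises the barrier, counted from the separated molecules, by 5.3 kcal/mol.

One level remains: what does PBE0-D3(BJ)/def2-TZVP give for the same saddle point? Its single point yields a 3.5 kcal/mol barrier above the separated molecules, in electronic energy at PBE0-D3(BJ)/def2-TZVP//B3LYP-D3(BJ)/def2-SVP in the gas phase. For the reaction it has a -115.2 kcal/mol reaction energy between the separate, relaxed molecules of the two sides, in electronic energy at PBE0-D3(BJ)/def2-TZVP//B3LYP-D3(BJ)/def2-SVP in the gas phase. Going from B3LYP-D3(BJ)/def2-SVP to PBE0-D3(BJ)/def2-TZVP//B3LYP-D3(BJ)/def2-SVP, in electronic energy in the gas phase, raises the barrier, counted from the separated molecules, by 1.4 kcal/mol.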